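Start with the groups on the reacting atoms, as you can read them from the drawing: `C/[C:8](C1OCCO1)=[S+:3]\[O-:6].FC(F)(F)[C:1]#[CH:7]>>C[C@@:8]1(C2OCCO2)[S:3][O:6][C:1](C(F)(F)F)=[CH:7]1`.

The step drawn here, read from left to right, is a 1,3-dipolar cycloaddition of a sulfine (a thiocarbonyl oxide) to an alkyne.

What sits at C8 in the sulfine? C8 carries a methyl group and a five-membered ring with two oxygen atoms, a dioxolane, joined to C8 through the ring carbon that stands between those two oxygens. C8 is double-bonded to S3, and S3 is single-bonded to O6. The formal charges are drawn on this end of the molecule: plus on S3, minus on O6. So C8, S3 and O6 make up the reacting unit of the sulfine, with S3 in the middle and C8 and O6 at its ends.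

And the alkyne? C1 and C7 share a triple bond. C1 carries the trifluoromethyl group, and C7 carries one hydrogen, so C7 is the terminal carbon. Neither C1 nor C7 carries a formal charge as drawn.

Which bonds must change? Two bonds form, and both run between the two molecules. C8-C7 forms, joining the carbon end of the sulfine to the hydrogen-bearing alkyne carbon. O6-C1 forms, joining the oxygen end to the alkyne carbon with the trifluoromethyl group. C8-S3 drops to a single bond. C7-C1 drops to a double bond. Does anything leave? No: every atom of both molecules stands in the product.

What is new in the product? A five-membered ring of C8, S3, O6, C1 and C7, with no formal charge left on S3 or O6. C8 now bears four single bonds, to the methyl group, the dioxolane, S3 and C7, and the drawing gives it a defined configuration. C7 bears its hydrogen and C1 its trifluoromethyl group, the two share the one double bond of the ring, and C1 now holds O6.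

In this class two molecules meet at the saddle point; level, geometries and harmonic frequencies: B3LYP-D3(BJ)/def2-SVP; ideal gases, 298.15 K, 1 atm each; barriers count from the separated molecules.

The Gibbs free energy of activation is the electronic barrier plus the changes in zero-point energy and thermal enthalpy, plus the entropy term, which is minus the temperature times the change in entropy.

In electronic energy 10.7 kcal/mol, in free energy 24.2 kcal/mol: this reaction's correction comes to +13.5 kcal/mol.

The entropy term alone comes to +13.1 kcal/mol: at the saddle point two molecules move as one unit, and free motion has turned into vibration.

615 reactions counted for the class: a median correction of +13.8 kcal/mol, four in five between +12.6 kcal/mol and +15.3 kcal/mol; here it lies inside that range.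

What to try on a further reaction of the class: add 13.8 kcal/mol, allow a margin of 1.5 kcal/mol; at least four cases in five stayed inside that.

Here: 10.7 kcal/mol plus 13.8 kcal/mol makes 24.5 kcal/mol, against 24.2 kcal/mol computed: 0.3 kcal/mol apart, inside the margin.

How often such an estimate holds was counted on some computed cases of the class; for further cases it may hold less often.

A basis as small as def2-SVP describes oxidised sulfur poorly. On the same geometries the more reliable ωB97M-V/def2-TZVP gives this step an electronic barrier of 20.6 kcal/mol.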